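`Br[C:3]([CH:6]=[CH2:1])=[CH2:2].C/[N:5]=[CH:9]/c1cccc(Cl)c1`

Notes on this step, starting from the drawing. Bromine sits on C3 of the diene, between C2 and C6. On the imine, N5 carries a methyl group and C9 a chloroaryl ring. The whole step as drawn: `Br[C:3]([CH:6]=[CH2:1])=[CH2:2].C/[N:5]=[CH:9]/c1cccc(Cl)c1>>C[N:5]1[CH2:2][C:3](Br)=[CH:6][CH2:1][C@H:9]1c1cccc(Cl)c1`.

As drawn, from left to right, this step is a hetero-Diels-Alder reaction of a diene with a heterodienophile.

Two bonds form, C1-C9 and C2-N5, and the product ring has six atoms. C6-C3 rises to a double bond while C1-C6, C2-C3 and N5-C9 drop to single bonds, and the bromine stays on C3.

How high should the climb be? From the structures, the bromine on C3 would only mildly perturb the diene. The forecaster reasoned that a neutral imine with a methyl group on N5 would be a poor electron-poor partner. The chloroaryl group on C9 should help a little, but the orbital gap should stay large. The forecaster expected a barrier typical of neutral imine cycloadditions with simple dienes.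

The forecaster reasoned that three pi bonds would be traded for two sigma bonds and one new pi bond. It thought the carbon-nitrogen double bond stronger than a carbon-carbon one. The imine's conjugation with the aryl ring would be lost, so the step should be downhill but less so than an all-carbon cycloaddition.

Now for the numbers. First the convention: what follows is electronic energy at ωB97M-V/def2-TZVP on geometries from B3LYP-D3(BJ)/def2-SVP in the gas phase, with each barrier counted from the separated molecules, wherever nothing else is named. The calculation finds a 21.6 kcal/mol barrier in electronic energy above the separated molecules at ωB97M-V/def2-TZVP//B3LYP-D3(BJ)/def2-SVP in the gas phase. The blind forecast of 27.0 kcal/mol for the barrier in electronic energy above the separated molecules at ωB97M-V/def2-TZVP//B3LYP-D3(BJ)/def2-SVP in the gas phase proved 5.4 kcal/mol too high.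

From where is that climb counted? The path also has a second zero, and from it the climb comes out as a 24.4 kcal/mol barrier in electronic energy above the complex of the two partners at ωB97M-V/def2-TZVP//B3LYP-D3(BJ)/def2-SVP in the gas phase. The next thing to note is how far apart the two zeros lie. Counted from the complex of the two partners the barrier in electronic energy at B3LYP-D3(BJ)/def2-SVP in the gas phase is 4.1 kcal/mol higher than counted from the separated molecules. The depth of the complex is no sharp number here: in a double-zeta basis close partners borrow each other's basis functions, and that lowers both the complex and the transition state by a few kcal/mol against the separated molecules.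

Now the level of theory. With the saddle point and the minima on both sides kept as optimised at B3LYP-D3(BJ)/def2-SVP, the barrier in electronic energy above the separated molecules in the gas phase comes to 14.2 kcal/mol at B3LYP-D3(BJ)/def2-SVP, 17.4 kcal/mol at M06-2X/6-31G(d), 12.3 kcal/mol at PBE0-D3(BJ)/def2-SVP, 17.7 kcal/mol at ωB97X-D/def2-SVP and 21.6 kcal/mol at ωB97M-V/def2-TZVP. Shift by shift, from B3LYP-D3(BJ)/def2-SVP to M06-2X/6-31G(d)//B3LYP-D3(BJ)/def2-SVP the barrier, counted from the separated molecules, rises by 3.2 kcal/mol; both barriers are in electronic energy in the gas phase. Next, from B3LYP-D3(BJ)/def2-SVP to PBE0-D3(BJ)/def2-SVP//B3LYP-D3(BJ)/def2-SVP the barrier, counted from the separated molecules, falls by 1.9 kcal/mol; both barriers are in electronic energy in the gas phase. And the last one: from B3LYP-D3(BJ)/def2-SVP to ωB97X-D/def2-SVP//B3LYP-D3(BJ)/def2-SVP the barrier, counted from the separated molecules, rises by 3.5 kcal/mol; both barriers are in electronic energy in the gas phase.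

Continuum solvent comes at the end of these notes. For the first solvent, going from the gas phase to a conductor-like polarizable continuum model of acetonitrile at B3LYP-D3(BJ)/def2-SVP, in electronic energy, raises the barrier, counted from the separated molecules, by 1.4 kcal/mol. With its other model, going from the gas phase to the SMD (solvation model based on density) continuum model of acetonitrile at B3LYP-D3(BJ)/def2-SVP, in electronic energy, moves the barrier, counted from the separated molecules, by 0.7 kcal/mol: the two values count as about the same. Turning to the second solvent, going from the gas phase to a conductor-like polarizable continuum model of toluene at B3LYP-D3(BJ)/def2-SVP, in electronic energy, moves the barrier, counted from the separated molecules, by 0.8 kcal/mol: the two values count as about the same. Its other model completes the set: going from the gas phase to the SMD (solvation model based on density) continuum model of toluene at B3LYP-D3(BJ)/def2-SVP, in electronic energy, moves the barrier, counted from the separated molecules, by 0.4 kcal/mol: the two values count as about the same.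

Where does the step lead? The calculation shows a reaction energy that comes to -33.3 kcal/mol in electronic energy between the separate, relaxed molecules of the two sides at ωB97M-V/def2-TZVP//B3LYP-D3(BJ)/def2-SVP in the gas phase. The blind forecast of -29.0 kcal/mol for the reaction energy in electronic energy between the separate, relaxed molecules of the two sides at ωB97M-V/def2-TZVP//B3LYP-D3(BJ)/def2-SVP in the gas phase proved 4.3 kcal/mol too high. The path has a reaction energy that comes to -30.6 kcal/mol in electronic energy between the minima at the two ends of the path at ωB97M-V/def2-TZVP//B3LYP-D3(BJ)/def2-SVP in the gas phase. It also has a reaction energy that comes to -27.5 kcal/mol in electronic energy between the minima at the two ends of the path at B3LYP-D3(BJ)/def2-SVP in the gas phase.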